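In `O=[N+]([O-])c1ccc([C:7]#[N+:4][O-:6])cc1.FC(F)(F)[C:9]#[C:8]C(F)(F)F>>O=[N+]([O-])c1ccc(-[c:7]2[n:4][o:6][c:8](C(F)(F)F)[c:9]2C(F)(F)F)cc1`, C7 of the left-hand reactant carries a benzene ring with a nitro group para to C7, and C7 is bonded to N4, which bears O6. In the right-hand reactant, C8 and C9 share a triple bond, and each carries a trifluoromethyl group. As drawn, from left to right, this step is a 1,3-dipolar cycloaddition of a nitrile oxide to an alkyne. As drawn, C7-C9 forms and O6-C8 forms, so a five-membered ring of C7, N4, O6, C8 and C9 closes.

From the structures the forecaster expected the two trifluoromethyl groups to make the alkyne a very electron-poor partner for attack by C7, and so to lower the barrier, though it was probably mistaken to cast C7 as the nucleophile, since the nucleophilic end of a nitrile oxide is the oxygen. The forecaster reasoned that the nitro group would dull the nucleophilic end of the dipole, and it expected that effect to push the barrier back up. The forecaster judged that the barrier would lie above that of a simple terminal alkyne, and it expected the barrier to stay below that of an unactivated partner. The forecaster reasoned that two new sigma bonds and an aromatic ring would make the step release energy, and it thought the trifluoromethyl groups would add little either way.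

What follows is electronic energy at ωB97M-V/def2-TZVP on geometries from B3LYP-D3(BJ)/def2-SVP in the gas phase, with each barrier counted from the separated molecules, wherever nothing else is named. For the height of the climb, the calculation gives a barrier of 9.7 kcal/mol in electronic energy above the separated molecules at ωB97M-V/def2-TZVP//B3LYP-D3(BJ)/def2-SVP in the gas phase. The blind forecast of 14.0 kcal/mol for the barrier in electronic energy above the separated molecules at ωB97M-V/def2-TZVP//B3LYP-D3(BJ)/def2-SVP in the gas phase proved 4.3 kcal/mol too high.

The same saddle point can be examined with other methods. Keeping the structures of the saddle point and of the minima on both sides as B3LYP-D3(BJ)/def2-SVP gave them, the barrier in electronic energy above the separated molecules in the gas phase is 6.0 kcal/mol at B3LYP-D3(BJ)/def2-SVP, 4.4 kcal/mol at B3LYP-D3(BJ)/6-31G(d), 6.5 kcal/mol at PBE0-D3(BJ)/def2-SVP, 11.0 kcal/mol at ωB97X-D/6-311+G(d,p) and 9.7 kcal/mol at ωB97M-V/def2-TZVP. Each alternative can also be set against the method that supplied the geometries. For a change of basis set alone, in electronic energy in the gas phase, the change from B3LYP-D3(BJ)/def2-SVP to B3LYP-D3(BJ)/6-31G(d)//B3LYP-D3(BJ)/def2-SVP lowers the barrier, counted from the separated molecules, by 1.6 kcal/mol. For a change of functional on the same basis set, in electronic energy in the gas phase, the change from B3LYP-D3(BJ)/def2-SVP to PBE0-D3(BJ)/def2-SVP//B3LYP-D3(BJ)/def2-SVP moves the barrier, counted from the separated molecules, by 0.5 kcal/mol: the two values count as about the same. For a change of both, in electronic energy in the gas phase, the change from B3LYP-D3(BJ)/def2-SVP to ωB97X-D/6-311+G(d,p)//B3LYP-D3(BJ)/def2-SVP raises the barrier, counted from the separated molecules, by 5.0 kcal/mol.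

Continuum solvent comes last, with two solvents in two descriptions each. In the first description of the first solvent, the barrier, counted from the separated molecules, rises by 1.2 kcal/mol on the way from the gas phase into a conductor-like polarizable continuum model of acetonitrile, at B3LYP-D3(BJ)/def2-SVP, in electronic energy. In its second description, the barrier, counted from the separated molecules, rises by 1.2 kcal/mol on the way from the gas phase into the SMD (solvation model based on density) continuum model of acetonitrile, at B3LYP-D3(BJ)/def2-SVP, in electronic energy. With the other solvent, the barrier, counted from the separated molecules, moves by 0.7 kcal/mol on the way from the gas phase into a conductor-like polarizable continuum model of toluene, at B3LYP-D3(BJ)/def2-SVP, in electronic energy: the two values count as about the same. In the remaining description, the barrier, counted from the separated molecules, rises by 1.5 kcal/mol on the way from the gas phase into the SMD (solvation model based on density) continuum model of toluene, at B3LYP-D3(BJ)/def2-SVP, in electronic energy.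

The step leads to `O=[N+]([O-])c1ccc(-c2noc(C(F)(F)F)c2C(F)(F)F)cc1`. The path has a reaction energy of -77.4 kcal/mol in electronic energy between the minima at the two ends of the path at B3LYP-D3(BJ)/def2-SVP in the gas phase. The same path shows a reaction energy of -84.0 kcal/mol in electronic energy between the minima at the two ends of the path at ωB97M-V/def2-TZVP//B3LYP-D3(BJ)/def2-SVP in the gas phase. The calculation also yields a reaction energy of -88.6 kcal/mol in electronic energy between the separate, relaxed molecules of the two sides at ωB97M-V/def2-TZVP//B3LYP-D3(BJ)/def2-SVP in the gas phase. The blind forecast of -62.0 kcal/mol for the reaction energy in electronic energy between the separate, relaxed molecules of the two sides at ωB97M-V/def2-TZVP//B3LYP-D3(BJ)/def2-SVP in the gas phase proved 26.6 kcal/mol too high.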